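Notes on the furan pair, for later. The reaction as drawn for the fluoro member is `CO[c:7]1[cH:9][cH:3]o[cH:4]1.FC[CH:6]=[O:2]>>CO[C:7]1=[CH:9][C@@H:3]2O[C@H:4]1[O:2][C@H:6]2CF`. The furan is `CO[c:7]1[cH:9][cH:3]o[cH:4]1`: its methoxy group sits on C7, C9 lies between C7 and C3, and the ring oxygen joins C3 to C4. The aldehyde `[O:2]=[CH:6]CF` has C6 double-bonded to O2. Two bonds form, C3-C6 and C4-O2. C6-O2 drops to a single bond and C7-C9 rises to a double bond. The second member takes the aldehyde `[O:2]=[CH:6]Cc1ccc(Cl)cc1` in its place. The one change is the group on the carbon bonded to C6: a fluorine in the fluoro member, a 4-chlorophenyl ring in the other. That carbon is next to C6, an atom that gains a bond.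

The forecaster reasoned that the reaction would be governed by the electrophilicity of the aldehyde carbon. It reasoned that fluorine would pull electron density from C6 through one bond and lower the empty orbital of the carbonyl. The forecaster expected a much weaker pull at C6 in the 4-chlorophenyl member. The forecaster concluded that the fluoro member would have the lower barrier. The forecaster also guessed a size for the gap.

What follows is electronic energy at ωB97M-V/def2-TZVP on geometries from B3LYP-D3(BJ)/def2-SVP in the gas phase, with each barrier counted from the separated molecules, wherever nothing else is named. The blind forecast that the fluoro member would have the lower barrier holds: the barrier in electronic energy above the separated molecules at ωB97M-V/def2-TZVP//B3LYP-D3(BJ)/def2-SVP in the gas phase for the 4-chlorophenyl member, 23.5 kcal/mol, is higher than that for the fluoro member, 20.9 kcal/mol. On the size of the gap, the blind forecast of 2.0 kcal/mol for the gap by which the fluoro member would lie below the other, both barriers taken in electronic energy above the separated molecules at ωB97M-V/def2-TZVP//B3LYP-D3(BJ)/def2-SVP in the gas phase, came out 0.6 kcal/mol too small, which counts as a hit. In the calculation, the barrier in electronic energy above the separated molecules at ωB97M-V/def2-TZVP//B3LYP-D3(BJ)/def2-SVP in the gas phase of the 4-chlorophenyl member lies 2.6 kcal/mol above that of the fluoro member.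

Now the transition states. By bond order is meant the Wiberg bond order in the IAO basis, by charge the IAO charge, at B3LYP-D3(BJ)/def2-SVP. The changed group stands next to C6. The next bond to ask about is C3-C6, then C4-O2. At the transition state of the fluoro member, C3-C6 is further along than C4-O2, and C3-C6 is further along than C4-O2 at the transition state of the 4-chlorophenyl member. The two members are about the same in the C3-C6 distance, the C4-O2 distance, the charge on C3, the charge on C4 and the charge on O2, all at the transition state. C6 is the atom beside the changed group, and the calculation has 0.11 e on C6 at the transition state of the fluoro member and 0.13 e on C6 at the transition state of the 4-chlorophenyl member. On the path as a whole, the transition state is central in both members. As for where the step ends, the reaction energy in electronic energy between the separate, relaxed molecules of the two sides at ωB97M-V/def2-TZVP//B3LYP-D3(BJ)/def2-SVP in the gas phase for the fluoro member, -7.5 kcal/mol, is lower than that for the 4-chlorophenyl member, -5.8 kcal/mol. For comparison, the barrier in electronic energy above the separated molecules at B3LYP-D3(BJ)/def2-SVP in the gas phase for the 4-chlorophenyl member, 21.4 kcal/mol, is higher than that for the fluoro member, 18.1 kcal/mol.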